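`Cc1nnn(Cc2cc(Cl)ccc2/C=C/C(=O)[N:6]2[CH2:1][CH2:3][N:5](C(=O)c3ccc(F)cc3)[CH2:4][CH2:2]2)n1`

I start with the ring that moves, C1-C3-N5-C4-C2-N6, and I find it at the far end of this molecule: `Cc1nnn(Cc2cc(Cl)ccc2/C=C/C(=O)[N:6]2[CH2:1][CH2:3][N:5](C(=O)c3ccc(F)cc3)[CH2:4][CH2:2]2)n1` I read the ring first. N5 and N6 sit opposite each other. N5 carries a fluorobenzoyl group. N6 carries a cinnamoyl-type acyl arm, and that arm leads to a chlorophenyl ring with a methyltetrazole on a methylene link. C1, C2, C3 and C4 are plain methylene carbons with no substituents. What happens here is a piperazine ring passing out of its chair. I need a source for the energies. A neural network potential named OrbMol v2 yielded both energies and geometries.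

The forecaster noted that both ring nitrogens carried acyl groups, which left each nearly planar with its lone pair delocalised into the carbonyl. That flattening at two corners, the forecaster reasoned, removed some of the torsional strain a saturated ring carried. The bare carbons C1 to C4 offered no axial group to relieve or penalise, so the main cost was taken to be eclipsing across the C1-C3 and C2-C4 bonds, along with some twisting of the amide planes. Holding both amides planar made the transition region somewhat stiff, and the forecaster kept the barrier comparable to that of cyclohexane. The twist-boat was placed a bit below the cyclohexane gap, as planar nitrogens suited it fairly well and the flanking carbon pairs partly staggered. The distant tetrazole, chloroarene and fluorophenyl groups were given little weight, apart from small contacts if the acyl arms folded toward each other.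

Now I open the calculation. The potential was fitted to ωB97M-V/def2-TZVPD. I follow the ring along its path. The zero is the starting form, in gas-phase electronic energy. The ring crosses a 7.9 kcal/mol barrier. A single initial conformer underlies the barrier. The guess for the barrier, 10.5 kcal/mol, came out 2.6 kcal/mol too high. I go to the end of the path. The end lies 1.2 kcal/mol above the start. For end minus start the forecast stood at 4.0 kcal/mol, 2.8 kcal/mol too high. Now I look at the geometry. From the chair the ring moves to a twist-boat. The total pucker of the ring moves from 0.55 Å through 0.55 Å at the saddle to 0.74 Å. The total of the bond angles around N6 goes from about 355° in the chair to 356° at the transition state and to about 360° in the twist-boat. The twist-boat faces a return barrier of 6.7 kcal/mol. The step stops short of the inverted chair, which was not computed.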